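The forecaster could see the two drawn structures, the list of bonds that change, and the method to be applied; it could see no energy, no distance and no bond order. The reactant `C/[C:4]([C:6](=O)[C@H:7](C)O)=[CH:5]/O` carries a ketone carbon C6 between the alkene carbon C4 and the carbinol carbon C7. C4 bears a methyl group and is doubly bonded to C5, which carries the enol hydroxyl group. In the product `C[C:4](=[C:6]=O)[C@H:5](O)[C@H:7](C)O` the carbon C7, with its methyl and hydroxyl groups, sits on C5. Read off the drawings, C7-C5 forms and C7-C6 breaks. The double bond C4-C5 drops to a single bond, and C6-C4 rises to a double bond. C6 keeps its oxygen and ends as the central carbon of a ketene, while C5 becomes a saturated carbon that still holds its hydroxyl group.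

The forecaster pictured the migrating carbon as a bridge partly bonded to both its old and its new partner. It reasoned that such an alkyl shift on an uncharged skeleton should be costly, since no ionic centre would be there to support the bridging. The forecaster argued that the bond from the carbonyl carbon to the migrating carbon would be hard to give up, and that the enol oxygen would forfeit its conjugation with the alkene as its carbon pyramidalised. The substituents on the migrating carbon and on the future ketene carbon were thought to help only slightly. The forecaster judged that trading a conjugated enol ketone for a ketene and a plain alcohol should cost energy. From an energy-consuming step through a bridged arrangement it inferred that the transition state would be late. The new bond was expected to be already rather short there, and the old bond was expected to be stretched beyond it.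

At the optimised saddle point the reacting atoms form a ring of four atoms. In the calculation, the path has a single stage. The saddle point is characterised by a single imaginary frequency of 661i cm-1. The bond being made starts the geometric account, with a C7-C5 distance of 2.40 Å at the transition state, set against a C7-C5 distance of 1.54 Å at the product end of the path. The blind forecast of 1.95 Å for C7-C5 at the transition state came out 0.45 Å too short. The bond being given up begins from a C7-C6 distance of 1.54 Å at the reactant end of the path, and the calculation finds a C7-C6 distance of 2.14 Å at the transition state. On this second distance, the forecast of 2.10 Å for C7-C6 came out 0.04 Å too short, which counts as a hit.

How much bonding stands behind these distances is a matter of bond orders, for which the charges are IAO charges and the bond orders are of Wiberg's kind, in the IAO basis, at B3LYP-D3(BJ)/def2-SVP. The migrating carbon keeps a C7-C6 bond order of 0.38 at the transition state and has a C7-C5 bond order of 0.30. Expressed as progress, C7-C6 has covered 60% of the way to its product bond order, whereas C7-C5 has covered 31% of the way to its product bond order. In the skeleton that carries the shift, the saddle point shows a C6-C4 bond order of 1.50 and a C4-C5 bond order of 1.10. For the pair of bonds to C7, on average the two forming and breaking bonds stand at 45% of their change in bond order. As to the place of the saddle point along the path, the blind forecast that the transition state would be late does not hold: the saddle point is central.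

The energies remain, and for them the level is ωB97M-V/def2-TZVP//B3LYP-D3(BJ)/def2-SVP in the gas phase and the energies are given in electronic energy, unless something else is named; a barrier is counted from the minimum at the reactant end of the path. Between reactant and product lies a reaction energy in electronic energy between the minima at the two ends of the path at ωB97M-V/def2-TZVP//B3LYP-D3(BJ)/def2-SVP in the gas phase that comes to 10.8 kcal/mol. The climb to the saddle point comes out as an 88.5 kcal/mol barrier in electronic energy above the minimum at the reactant end of the path at ωB97M-V/def2-TZVP//B3LYP-D3(BJ)/def2-SVP in the gas phase. Regarding that height, the blind forecast of 52.0 kcal/mol for the barrier in electronic energy above the minimum at the reactant end of the path at ωB97M-V/def2-TZVP//B3LYP-D3(BJ)/def2-SVP in the gas phase came out 36.5 kcal/mol too low.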